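`C/[N:6]=[N+:5](\C)[N-:3]C(=O)C(F)(F)F.CC[C:1]#[C:7]C`

What happens to the closing of this five-membered ring when the ethyl group on C1 of the alkyne is replaced by an oxazol-2-yl group?

The partner of the alkyne in both members is `C/[N:6]=[N+:5](\C)[N-:3]C(=O)C(F)(F)F`, a chain of three nitrogens. N6 and N5 each carry a methyl group. N5 has the formal positive charge, and N3 has the formal negative charge and the trifluoroacetyl group. The two alkynes are `C[C:7]#[C:1]CC` and `C[C:7]#[C:1]c1ncco1`. In each, C7 carries a methyl group and C1 carries the group that varies.

Two bonds form: N6-C1 and N3-C7. The reacting atoms N3, N5, N6, C1 and C7 make up a ring of five atoms at the transition state. The change therefore sits directly on a reacting atom, C1, which gains a bond to N6. Does the barrier respond to a change at that position? And does the new bond at C1 respond, or the one at the other end of the alkyne?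

The barrier comes now. What follows is electronic energy at ωB97M-V/def2-TZVP on geometries from B3LYP-D3(BJ)/def2-SVP in the gas phase wherever nothing else is named, with each barrier counted from the complex of the two partners. From the ethyl member to the oxazol-2-yl member the barrier in electronic energy above the complex of the two partners at ωB97M-V/def2-TZVP//B3LYP-D3(BJ)/def2-SVP in the gas phase goes up by 2.6 kcal/mol, from 18.6 kcal/mol to 21.2 kcal/mol.

Where on the path do the two transition states stand? By bond order is meant the Wiberg bond order in the IAO basis, at B3LYP-D3(BJ)/def2-SVP. In the calculation, the transition state is early in both members.

Now the bonds, one at a time. Start at C1, the carbon with the changed group, and its new bond N6-C1. The two members are about the same in the mean share of their change in bond order that the two forming bonds have made, the share of its change in bond order that N6-C1 has made and the synchronicity, all at the transition state.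

The other new bond, N3-C7, joins the acylated nitrogen to the carbon with the methyl group, one atom away from the change. How far has it come in each member? The share of its change in bond order that N3-C7 has made at the transition state of the ethyl member, 28%, is smaller than that at the transition state of the oxazol-2-yl member, 34%.

How do the two new bonds stand against each other within the ethyl member? At the transition state of the ethyl member, N6-C1 and N3-C7 are about equally far along.

Where does the step end? Each product is a five-membered ring of three nitrogens and two carbons, with a double bond between C1 and C7, as in `CCC1=C(C)N(C(=O)C(F)(F)F)N(C)N1C` and `CC1=C(c2ncco2)N(C)N(C)N1C(=O)C(F)(F)F`. Between the two ends of the path, the reaction energy in electronic energy between the minima at the two ends of the path at ωB97M-V/def2-TZVP//B3LYP-D3(BJ)/def2-SVP in the gas phase for the ethyl member, -48.2 kcal/mol, is lower than that for the oxazol-2-yl member, -45.4 kcal/mol.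

One pair of barriers remains. The calculation has a 14.6 kcal/mol barrier in electronic energy above the complex of the two partners at B3LYP-D3(BJ)/def2-SVP in the gas phase for the ethyl member. Beside it stands a 19.4 kcal/mol barrier in electronic energy above the complex of the two partners at B3LYP-D3(BJ)/def2-SVP in the gas phase for the oxazol-2-yl member.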